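Two bonds have to break in `C[C@:9]12[C@@H](C(F)(F)F)[C@H]([N+](=O)[O-])[C@H:6]([CH:8]=[N:2]1)[N:1]=[N:3]2>>C[C:9]1=[N:2][CH:8]=[CH:6][C@@H]([N+](=O)[O-])[C@@H]1C(F)(F)F.[N:1]#[N:3]`: C9-N3 and N1-C6. No bond forms between atoms that were unconnected; the four other bonds that change stay in place and change their order.

The reactant is a bicycle with C9 and C6 as bridgeheads, and three bridges of two atoms each join them. One bridge is the pair N3 and N1, joined by a double bond, with N3 on C9 and N1 on C6. A second is the pair N2 and C8, also joined by a double bond, with N2 on C9 and C8 on C6. The third is a pair of saturated carbons: the one on C9 carries the trifluoromethyl group and the one on C6 carries the nitro group. C9 also bears a methyl group, and C6 and C8 bear one hydrogen each.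

Loss of the first bridge takes both of its links to the bridgeheads, C9-N3 and N1-C6. N3 and N1 leave as dinitrogen, so N3-N1 rises to a triple bond. C9 has then lost one of its four neighbours, and C9-N2 rises to a double bond. C6 has lost N1, and C6-C8 rises to a double bond. C8-N2 drops to a single bond. What remains is `C[C:9]1=[N:2][CH:8]=[CH:6][C@@H]([N+](=O)[O-])[C@@H]1C(F)(F)F`, a six-membered ring of five carbons and one nitrogen, in which the chain C9, N2, C8, C6 runs double, single, double. The methyl, trifluoromethyl and nitro groups stay bonded as they were. The question is how high the barrier to this loss of dinitrogen is.

No structure was relaxed in a solvent: each number there rests on single points at the gas-phase geometries and is set against the gas phase; energies are electronic, at B3LYP-D3(BJ)/def2-SVP, the barrier counted from the minimum at the reactant end of the path; 0.5 kcal/mol or less counts as about the same. The calculation gives the step a barrier of 5.5 kcal/mol in the gas phase. Acetonitrile raises the barrier by 1.7 kcal/mol in the conductor-like model and raises it by 2.1 kcal/mol in SMD. Toluene raises the barrier by 0.9 kcal/mol in the conductor-like model and raises it by 0.9 kcal/mol in SMD. The nitro group and the trifluoromethyl group stand on neighbouring carbons in the bicycle and in the ring alike. In the conductor-like model the barrier comes out 0.8 kcal/mol higher in acetonitrile than in toluene. The charges are IAO charges. The labelled atoms are the bridgeheads C9 and C6, N1 and N3 of the bridge that leaves, and N2 and C8 of the bridge that stays; at them C9-N3 and N1-C6 break, while C9-N2, N3-N1, C6-C8 and C8-N2 change their order. At the transition state the labelled atoms bear about as much charge, signs aside, as at the reactant end of the path. Take 100 steps computed alike whose labelled atoms bear about as much charge, signs aside, at the transition state: acetonitrile in the conductor-like model lowers the barrier in 51 of them, leaves it about the same in 33 and raises it in 16; this step is among the 16 with the higher barrier; in SMD acetonitrile raises this step's barrier.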